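On seeing `[H]/N=[C:6]1\[CH-:1][N:8](C)[N@+:4]1(C)N`, the forecaster thought of a small ring that should open readily. As drawn, the ring has four members: C1, C6, N4 and N8. C1 carries a formal negative charge and N4 a formal positive one. The product `[H]/N=[C:6](\[CH:1]=[N:8]\C)[N:4](C)N` is an open chain in which both formal charges are gone. One bond breaks, N4-N8, and in the drawing C1-N8 rises to a double bond.

The forecaster reasoned that the electron pair of the breaking bond would stay on the positive nitrogen. It reasoned that the lone pair on the carbanion carbon would fold toward the neighbouring nitrogen, so that nothing would have to migrate. The forecaster argued that the opening of a small ring, the cancelling of the separated charges and the exchange of a weak bond for a stronger one should all push the same way. It expected the delocalised carbanion to be somewhat tamed, and it expected this to add only slightly to the climb. From so much driving force the forecaster inferred a transition state that should come early, and it guessed a moderately stretched nitrogen-nitrogen bond. The barrier was expected to be small.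

What has to be known before any of this can be weighed? To begin with, how far apart the two nitrogens are. The optimised ring shows an N4-N8 distance of 1.48 Å at the reactant end of the path, and the saddle point has an N4-N8 distance of 1.78 Å at the transition state. On that length, the forecast of 1.95 Å for N4-N8 was 0.17 Å too long. The saddle point carries a single imaginary frequency of 609i cm-1, and its reacting atoms form a ring of four.

Is a distance enough to say how much of the bond is left? A second measure is needed, and its meaning comes with it: the bond orders are of Wiberg's kind, in the IAO basis and the charges are IAO charges, at B3LYP-D3(BJ)/def2-SVP. By that measure the calculation finds a bond order of 0.65 for N4-N8 at the transition state, beside a bond order of 1.17 for C1-N8. The other two ring bonds show a bond order of 1.36 for C6-C1 and a bond order of 0.84 for N4-C6. What happens to the positive nitrogen on the way? It bears 0.20 e on N4 at the reactant end of the path and 0.11 e on N4 at the transition state. Its partner holds -0.16 e on N8 at the reactant end of the path and -0.15 e on N8 at the transition state. Do these changes come in separate phases? In the computed path, along the path the bonds change in one stage. Where on the path, then, does the saddle point lie? Counted in bond order, N4-N8 has covered 31% of the way to its product bond order at the transition state. The blind forecast that the transition state would be early holds: the transition state is early.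

That leaves the energies, and a number in kilocalories needs its convention stated: barriers are counted from the minimum at the reactant end of the path; unless something else is named they are given in electronic energy, in the gas phase, at ωB97M-V/def2-TZVP//B3LYP-D3(BJ)/def2-SVP. How much does the opening release? The two ends of the path are separated by a -66.3 kcal/mol reaction energy in electronic energy between the minima at the two ends of the path at ωB97M-V/def2-TZVP//B3LYP-D3(BJ)/def2-SVP in the gas phase. How high is the climb out of the ring? The calculation gives a 14.7 kcal/mol barrier in electronic energy above the minimum at the reactant end of the path at ωB97M-V/def2-TZVP//B3LYP-D3(BJ)/def2-SVP in the gas phase. For this height, the blind forecast of 12.0 kcal/mol for the barrier in electronic energy above the minimum at the reactant end of the path at ωB97M-V/def2-TZVP//B3LYP-D3(BJ)/def2-SVP in the gas phase was 2.7 kcal/mol too low.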